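Look at what is drawn before you think about any energy. The diene `CCC[C:9]([CH:8]=[CH2:1])=[CH2:4]` carries a propyl group on C9. C9 is the inner carbon next to the methylene end C4, and the neighbouring inner carbon C8 holds only hydrogen and leads to the other methylene end, C1. The partner `FC(F)[CH:7]=[O:5]` has a difluoromethyl group on C7, and C7 is double-bonded to O5.

Which end of the diene meets which atom of the carbonyl? That question is the fork. On the meta paths C4-C7 and C1-O5 form, as in `CCC[C:9]([CH:8]=[CH2:1])=[CH2:4].FC(F)[CH:7]=[O:5]>>CCC[C:9]1=[CH:8][CH2:1][O:5][C@@H:7](C(F)F)[CH2:4]1`, and the product is `CCC[C:9]1=[CH:8][CH2:1][O:5][C@@H:7](C(F)F)[CH2:4]1`. On the para paths C1-C7 and C4-O5 form, as in `CCC[C:9]([CH:8]=[CH2:1])=[CH2:4].FC(F)[CH:7]=[O:5]>>CCC[C:9]1=[CH:8][CH2:1][C@H:7](C(F)F)[O:5][CH2:4]1`, and the products are `CCC[C:9]1=[CH:8][CH2:1][C@H:7](C(F)F)[O:5][CH2:4]1` and `CCC[C:9]1=[CH:8][CH2:1][C@@H:7](C(F)F)[O:5][CH2:4]1`. These products are mirror images, and each para path gives both. Two bonds form on every path. In each drawn product C7-O5, C1-C8 and C4-C9 drop to single bonds, and the bond between C8 and C9 rises to a double bond. Each regiochemistry comes in an endo and an exo form, so you have four paths from the same two molecules: exo meta, endo para, endo meta and exo para.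

What would you expect from these structures alone? The forecaster reasoned that the difluoromethyl group would pull density away from C7 and leave O5 as the nucleophilic end. The forecaster reasoned that the propyl group would push density mainly onto C4. The best charge match would then pair C4 with C7 and C1 with O5, and the para paths would carry a mismatch. The forecaster argued that a saturated difluoromethyl group would have no pi system to help an endo arrangement. Exo should then lie slightly below endo within each regiochemistry, with a gap that would be smaller than the regiochemical one. The forecaster expected that the barriers would rise in the order exo meta, endo meta, exo para, endo para.

The level is ωB97M-V/def2-TZVP//B3LYP-D3(BJ)/def2-SVP in the gas phase, the energies are given in electronic energy and a barrier is counted from the separated molecules, unless something else is named. The blind forecast that the barriers would rise in the order the exo meta path, the endo meta path, the exo para path and the endo para path holds as far as the calculation tells them apart: in rising order of the barrier in electronic energy above the separated molecules at ωB97M-V/def2-TZVP//B3LYP-D3(BJ)/def2-SVP in the gas phase: the endo meta path, 17.0 kcal/mol, and the exo meta path, 17.0 kcal/mol, about the same; the endo para path, 18.5 kcal/mol, and the exo para path, 19.2 kcal/mol, about the same.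

Look closely at the meta pair. For those two, the barrier in electronic energy above the separated molecules at ωB97M-V/def2-TZVP//B3LYP-D3(BJ)/def2-SVP in the gas phase of the exo meta path and that of the endo meta path lie 0.0 kcal/mol apart, which counts as about the same. The exo meta path and the endo meta path lie too close to name a winner.

Now cross the fork in regiochemistry. The barrier in electronic energy above the separated molecules at ωB97M-V/def2-TZVP//B3LYP-D3(BJ)/def2-SVP in the gas phase of the endo para path lies 1.5 kcal/mol above that of the exo meta path. The barrier in electronic energy above the separated molecules at ωB97M-V/def2-TZVP//B3LYP-D3(BJ)/def2-SVP in the gas phase of the exo meta path lies 2.2 kcal/mol below that of the exo para path.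

What do the four transition states look like? In each of them the reacting atoms form a ring of six atoms. Start with the meta paths, where the calculation has lengths of 2.00 Å for C4-C7 and 2.14 Å for C1-O5 at the transition state of the endo meta path and lengths of 2.04 Å for C4-C7 and 2.14 Å for C1-O5 at the transition state of the exo meta path. Across the fork you find lengths of 2.01 Å for C1-C7 and 2.13 Å for C4-O5 at the transition state of the endo para path and lengths of 2.03 Å for C1-C7 and 2.12 Å for C4-O5 at the transition state of the exo para path.

By bond order is meant the Wiberg bond order in the IAO basis, at B3LYP-D3(BJ)/def2-SVP. How far have the forming bonds come? On average the two forming bonds stand at 39% of their change in bond order at the transition state of the endo meta path, and on average the two forming bonds stand at 38% of their change in bond order at the transition state of the exo meta path. On average the two forming bonds stand at 39% of their change in bond order at the transition state of the endo para path, and on average the two forming bonds stand at 39% of their change in bond order at the transition state of the exo para path. The transition state is early in all four paths.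

Which forming bond has moved further? At the transition state of the exo meta path, C4-C7 is further along than C1-O5, and at the transition state of the endo meta path, C1-O5 is less advanced than C4-C7. At the transition state of the endo para path, C4-O5 is less advanced than C1-C7. You can also compare the paths by their balance, with a synchronicity of 0.79 at the transition state of the exo meta path and a synchronicity of 0.77 at the transition state of the endo meta path. Across the fork the calculation has a synchronicity of 0.81 at the transition state of the endo para path and a synchronicity of 0.81 at the transition state of the exo para path.

Now the reaction energies. In rising order of the reaction energy in electronic energy between the separate, relaxed molecules of the two sides at ωB97M-V/def2-TZVP//B3LYP-D3(BJ)/def2-SVP in the gas phase: the endo para path, -35.3 kcal/mol, and the exo para path, -35.3 kcal/mol, about the same; the endo meta path, -34.0 kcal/mol, and the exo meta path, -34.0 kcal/mol, about the same.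

Does the reaction energy go along with the barrier here?

Among the four paths, in every pair that differs in both, the lower barrier in electronic energy above the separated molecules at ωB97M-V/def2-TZVP//B3LYP-D3(BJ)/def2-SVP in the gas phase goes with the higher reaction energy between the separate, relaxed molecules of the two sides.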